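The case taken up here is `C/[C:9]([N:8]=[N+:3]=[N-:6])=[N:7]\c1ccoc1>>C[c:9]1[n:8][n:3][n:6][n:7]1-c1ccoc1`. Two groups stand on the reacting atoms: a methyl group on C9 and a furan ring on N7, attached through a ring carbon that carries no bond to the furan oxygen. C9 also bears the azide group through N8, and N7-C9 is drawn as a double bond. The drawn configuration across N7-C9 places the furan ring on the same side as the methyl group, so the azide group stands on the same side as the lone pair of N7. The azide group is drawn as the chain N8, N3, N6, with a formal positive charge on N3 and a formal negative charge on N6. Read from N7, the atoms N7, C9, N8, N3 and N6 thus form an open chain of five atoms, and its two ends are N7 and the terminal azide nitrogen N6. The product `C[c:9]1[n:8][n:3][n:6][n:7]1-c1ccoc1` is an isomer of the reactant `C/[C:9]([N:8]=[N+:3]=[N-:6])=[N:7]\c1ccoc1`: no atom enters or leaves, and the formal charges of the azide group are gone. Its new ring holds five atoms, four nitrogens and one carbon, and this tetrazole ring carries the methyl group on its carbon and the furan ring on the neighbouring nitrogen. Drawn bond by bond, one bond forms, N7-N6, and no bond breaks. C9-N8 gains double-bond character, and N7-C9 and N8-N3 each drop to a single bond. The furan ring is untouched by the change: none of its bonds is among those that alter. How high is the barrier to joining the two ends of this chain?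

No structure was relaxed in a solvent: each number there rests on single points at the gas-phase geometries and is set against the gas phase; energies are electronic, at B3LYP-D3(BJ)/def2-SVP, the barrier counted from the minimum at the reactant end of the path; 0.5 kcal/mol or less counts as about the same. For this ring closure the calculation finds a barrier of 14.3 kcal/mol in the gas phase. The methyl group stays on C9 throughout. For acetonitrile, the conductor-like model lowers the barrier by 0.7 kcal/mol; SMD lowers it by 1.3 kcal/mol. The furan ring is bonded to N7 in both end structures. For toluene, the conductor-like model lowers the barrier by 0.4 kcal/mol; SMD lowers it by 0.9 kcal/mol: the first counts as about the same as in the gas phase. Acetonitrile and toluene leave the barrier about where the other does, 0.3 kcal/mol apart, both in the conductor-like model. By charge is meant the IAO charge. The labelled atoms are the imine nitrogen N7, the imine carbon C9 and the azide nitrogens N8, N3 and N6; at them N7-N6 forms, C9-N8 gains double-bond character, N7-C9 and N8-N3 each drop to a single bond, and N3-N6 changes as well. At the transition state the labelled atoms bear 0.28 e less charge, signs aside, than at the reactant end of the path. In every 100 steps computed alike whose labelled atoms bear over 0.10 e less charge, signs aside, at the transition state, acetonitrile in the conductor-like model lowers the barrier in 31, raises it in 33 and leaves it about the same in 36: this step belongs to the 31 with the lower barrier; in SMD acetonitrile lowers this step's barrier.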